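Question: in `Fc1cccc([C:1]([CH:3]=[C:9]=[O:2])=[O:6])c1.CO[C:8]#[CH:4]>>CO[c:8]1[o:6][c:1](-c2cccc(F)c2)[cH:3][c:9](=[O:2])[cH:4]1`, which bonds between the labelled atoms have to be made, which have to be broken, which change their order, and what does each reacting atom carry?

As drawn, from left to right, this step is a [4+2] cycloaddition of an alpha-oxoketene with an alkyne to a 4H-pyran-4-one.

Two bonds have to be made, O6-C8 and C9-C4, and as drawn none has to be broken. Both new bonds join the alpha-oxoketene to the alkyne: O6 and C9 belong to the alpha-oxoketene, C8 and C4 to the alkyne.

In the alpha-oxoketene, O6 is the ketone oxygen, double-bonded to C1. C1 carries a phenyl ring with a fluorine meta to C1, and a single bond joins C1 to C3. C3 carries one hydrogen and a double bond to C9. C9 is the central carbon of the ketene unit, with a second double bond to O2. In the alkyne, a triple bond joins C8 and C4. C8 carries a methoxy group and C4 carries one hydrogen.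

Written with localised double bonds, the product has these changes: O6-C1 drops to a single bond, C3-C9 drops to a single bond, and C1-C3 rises to a double bond. C8-C4, a triple bond in the alkyne, is a double bond in the product.

What is new is a six-membered ring of O6, C1, C3, C9, C4 and C8, with O6 as its one ring oxygen. In this ring C8 bears the methoxy group, C1 the fluorophenyl ring, C9 the carbonyl oxygen O2, and C3 and C4 one hydrogen each.

B3LYP-D3(BJ)/def2-SVP, gas phase, for energies, geometries and harmonic frequencies alike; in this class two molecules meet at the saddle point, and both barriers count from the separated molecules.

The energy that vibrations keep at absolute zero, the zero-point energy, differs between starting point and saddle point: that difference is added.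

The barrier goes from 2.8 kcal/mol in electronic energy to 3.6 kcal/mol with zero-point energy: by +0.8 kcal/mol.

Over 239 counted reactions of the class: a median of +1.0 kcal/mol, +0.7 kcal/mol to +1.3 kcal/mol for four in five.

A margin of 0.3 kcal/mol around the electronic barrier plus 1.0 kcal/mol took in at least four in five of these reactions: keep it for a further reaction.

This reaction's own sum, 3.8 kcal/mol, misses the computed 3.6 kcal/mol by 0.2 kcal/mol: inside the margin.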